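Question: for the step drawn here, how far along its path does the saddle point lie, how does that go with the reaction energy, and does this step go with its class?

The reactant `COc1ccc[n:1][c:3]1[N:8]=[N+:5]=[N-:2]` is built on a six-membered ring of five carbons and one nitrogen, and it carries two groups on neighbouring ring carbons. The ring nitrogen is N1, and it bears no group. Its two ring neighbours are C3 and a ring carbon with one hydrogen. C3 is bonded to N1 and carries the azide group, a chain of three nitrogens attached through N8. On the other side of C3, the neighbouring ring carbon bears the methoxy group, attached through its oxygen. The three ring carbons between that carbon and N1 each carry one hydrogen. As drawn, N8 has a single bond to C3 and a double bond to N5. N5 carries a formal positive charge, and the end atom N2 has a double bond to N5 and a formal negative charge. The product is `COc1ccc[n:1]2[c:3]1[n:8][n:5][n:2]2`, which has two fused rings, one five-membered and one six-membered.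

The step drawn here, read from left to right, is an azide-tetrazole ring closure.

Comparing the two drawings, the end atom of the azide group, N2, becomes bonded to the ring nitrogen, N1. N1-N2 is the new bond, and it is the one bond that forms in this step. No bond breaks. The new ring holds N1, N2, N5, N8 and C3, and it shares N1 and C3 with the original ring. All three nitrogens of the azide group are thus ring atoms in the product, and N1 now has bonds to three atoms: C3, N2 and its neighbouring ring carbon. C3-N8 gains double-bond character. N5-N2, drawn as a double bond in the azide group, remains a bond within the new ring. The formal charges of the azide group are gone, for the product is drawn with none. The methoxy group stays on its carbon, which stands next to C3 in the product as well, and the three ring hydrogens stay on their carbons. Reactant and product hold the same atoms, so the step is an isomerisation of one molecule, with no partner involved.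

How far a bond has come means the share that it has made of its change in Wiberg bond order between the path's two ends; energies are electronic, at B3LYP-D3(BJ)/def2-SVP, in the gas phase, counted from the minimum at the reactant end of the path.

18.4 kcal/mol is the barrier, -2.9 kcal/mol the reaction energy.

The saddle point in numbers: N1-N2 2.03 Å (bond order 0.40).

33%: so far the forming bond has come at the saddle point; over 382 steps of the class, computed alike, the median is 36%, and the middle eight tenths run from 23% to 39%: this step lies inside that span.

Halved at the median of their reaction energies, +0.9 kcal/mol, these steps show a median of 25% at the saddle points of the half with the lower reaction energies and of 38% in the other half: in this class the bonds have come less far at the saddle points of the steps with the lower reaction energies; this step is of the half with the lower reaction energies.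

Over 87 classes computed alike the classes' saddle points lie at a median of 27% in the most downhill third of the classes, by their median reaction energies (-107.9 kcal/mol to -31.5 kcal/mol), of 39% in the middle third and of 51% in the third at the uphill end (-9.5 kcal/mol to +39.7 kcal/mol); this step's class, at +0.9 kcal/mol, stands in the last third; for related steps textbooks know this direction, the more downhill the earlier the saddle point, as the Hammond postulate.

Within 13 points of the median of this step's class: there lie eight of ten or more of its steps, and so much a next step of the class has to allow for; less far the lower that next step's reaction energy. At the more reliable ωB97M-V/def2-TZVP the median reaction energy for this step's class would be about -5 kcal/mol in place of +0.9 kcal/mol, so over half of the steps counted for it are downhill, not uphill.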